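Which bonds have to be made and broken in `CC(C)[C:1]#[N+:5][CH2-:8].C[N:6]=[CH2:3]>>CC(C)[C:1]1=[N:5][CH2:8][N:6](C)[CH2:3]1`? Two bonds form, C1-C3 and C8-N6, and none breaks. C3-N6 drops to a single bond, and C1-N5 drops from a triple to a double bond. The step drawn here, read from left to right, is a 1,3-dipolar cycloaddition of a nitrile ylide to an imine.

What do the structures themselves tell us? C1 bears the isopropyl group and is bonded to N5, which carries the formal positive charge. C8, the methylene end, carries the formal negative charge. In the imine, C3 is a methylene carbon and N6 bears a methyl group. The drawn product is neutral and holds a ring of five atoms: C1, N5, C8, N6 and C3.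

What has to be known before any barrier is quoted? The level it belongs to. The saddle point and the minima on both sides were optimised at B3LYP-D3(BJ)/def2-SVP, and every other level here is a single point on those geometries. Unless something else is named, barriers are counted from the separated molecules and given in electronic energy, in the gas phase, at B3LYP-D3(BJ)/def2-SVP.

How high does the saddle point stand? The calculation gives a barrier that comes to 2.4 kcal/mol in electronic energy above the separated molecules at B3LYP-D3(BJ)/def2-SVP in the gas phase. And what separates the two ends of the step? Its two sides stand apart by a -64.5 kcal/mol reaction energy in electronic energy between the separate, relaxed molecules of the two sides at B3LYP-D3(BJ)/def2-SVP in the gas phase.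

Are those numbers tied to the level that supplied the geometries? How far do they shift at another level? Take ωB97X-D/def2-SVP next, with the basis set unchanged. Single points there yield a barrier that comes to 4.5 kcal/mol in electronic energy above the separated molecules at ωB97X-D/def2-SVP//B3LYP-D3(BJ)/def2-SVP in the gas phase. What is the shift against the level of the geometries? From B3LYP-D3(BJ)/def2-SVP to ωB97X-D/def2-SVP//B3LYP-D3(BJ)/def2-SVP the barrier, counted from the separated molecules, rises by 2.1 kcal/mol; both barriers are in electronic energy in the gas phase. For the whole step, this second level brings a -73.8 kcal/mol reaction energy in electronic energy between the separate, relaxed molecules of the two sides at ωB97X-D/def2-SVP//B3LYP-D3(BJ)/def2-SVP in the gas phase.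

One question is left open: what happens when the basis set is exchanged as well? The third level pairs that functional with another basis set, as ωB97X-D/def2-TZVP. Its single points yield a barrier that comes to 5.9 kcal/mol in electronic energy above the separated molecules at ωB97X-D/def2-TZVP//B3LYP-D3(BJ)/def2-SVP in the gas phase. And the shift? From B3LYP-D3(BJ)/def2-SVP to ωB97X-D/def2-TZVP//B3LYP-D3(BJ)/def2-SVP the barrier, counted from the separated molecules, rises by 3.5 kcal/mol; both barriers are in electronic energy in the gas phase. For the whole step, the third level brings a -68.5 kcal/mol reaction energy in electronic energy between the separate, relaxed molecules of the two sides at ωB97X-D/def2-TZVP//B3LYP-D3(BJ)/def2-SVP in the gas phase.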